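Start with the bonds that have to be made and lost in `[CH2:4]=[O+:2][O-:6].Brc1ccc([CH:8]=[CH2:5])cc1>>Brc1ccc([C@H:8]2[CH2:4][O:2][O:6][CH2:5]2)cc1`. As drawn, from left to right, this step is a 1,3-dipolar cycloaddition of a carbonyl oxide to an alkene.

The left side holds two molecules. The carbonyl oxide `[CH2:4]=[O+:2][O-:6]` is a chain of three atoms: C4, a methylene end with two hydrogens, is double-bonded to O2, which carries the formal positive charge, and O2 is singly bonded to O6, which carries the formal negative charge. The alkene `[CH2:5]=[CH:8]c1ccc(Br)cc1` is a benzene ring with a bromine atom and, para to it, a vinyl group; C8 of that group bears the ring and one hydrogen, and C5 is its methylene end. The right side holds one molecule, `Brc1ccc([CH:8]2[CH2:4][O:2][O:6][CH2:5]2)cc1`, and both formal charges are gone. Two bonds form: C4-C8 joins the carbon of the carbonyl oxide to the ring-bearing alkene carbon, and O6-C5 joins the negatively charged oxygen to the methylene end of the alkene. C4-O2 drops to a single bond, and C8-C5 drops to a single bond. The new ring has five members, three carbons and two oxygens, running C8, C4, O2, O6, C5, with the bromophenyl group on C8.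

Each reaction energy is taken between the separate, relaxed molecules of the two sides; the energies are electronic, in the gas phase; one set of geometries, optimised at B3LYP-D3(BJ)/def2-SVP, serves both levels. For this step the calculation gives a reaction energy of -64.6 kcal/mol at B3LYP-D3(BJ)/def2-SVP and of -68.9 kcal/mol at ωB97M-V/def2-TZVP; that is a shift of -4.3 kcal/mol. In this class, with 241 steps counted, shifts run from -5.1 kcal/mol to -3.0 kcal/mol in eight cases of ten, with a median of -4.2 kcal/mol; this step, one of those counted, lies inside that span. Given a further step of the class, take 4.2 kcal/mol off its reaction energy at B3LYP-D3(BJ)/def2-SVP to estimate the one at ωB97M-V/def2-TZVP, usually to within 1.2 kcal/mol, that span's farthest reach from its median; that margin is on the change of level alone. Worked on this step, -64.6 kcal/mol less 4.2 kcal/mol makes -68.8 kcal/mol, where ωB97M-V/def2-TZVP gives -68.9 kcal/mol, 0.1 kcal/mol away, inside the margin.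

How often such an estimate holds was counted on some computed cases of the class; for further cases it may hold less often.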